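What stands at the reacting atoms of this alkyne and this sulfenic acid, and which bonds change between them?

The alkyne is `CC(C)(c1cccc(F)c1)[C:4]#[CH:1]`: its terminal carbon C1 bears one hydrogen, and its internal carbon C4 bears a carbon that carries two methyl groups and a phenyl ring. That ring has a fluorine meta to the point of attachment. The acid is `C[S:2][OH:9]`: S2 bears a methyl group and O9, and O9 bears H9. The product is `CC(C)(c1cccc(F)c1)[C:4](=[CH2:1])[S@@:2](C)=[O:9]`.

As drawn, from left to right, this step is a syn addition of a sulfenic acid to an alkyne over five centres, giving the vinyl sulfoxide.

Three drawn bonds are at stake, of which two form and one breaks. On the oxygen side, O9-H9 breaks. H9 passes to the terminal carbon, where C1-H9 forms. C1 ends as a methylene end with two hydrogens. The sulfur goes to the internal carbon: C4-S2 forms, and this places S2 directly beside the carbon with the two methyl groups. C1-C4 is drawn as a triple bond in the alkyne and as a double bond in the product. S2 in the product bears the methyl group, C4 and O9, with O9 drawn doubly bonded to it, and the drawing gives this sulfur a defined configuration.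

The barriers told here are electronic energies, all at B3LYP-D3(BJ)/def2-SVP; every barrier is taken from the separated molecules; nothing was optimised in a solvent model: the gas-phase geometries are kept, and the energy in such a model is computed on them as they are.

For this step a barrier of 3.5 kcal/mol in the gas phase stands beside one of 6.8 kcal/mol in a conductor-like polarizable continuum model of acetonitrile: a change of +3.3 kcal/mol.

Across the 338 steps counted in this class, eight of ten shifts lie from +2.3 kcal/mol to +3.7 kcal/mol, around a median of +3.0 kcal/mol; this step belongs to those counted and lies within that span.

Turning to a further step of this class, the barrier in the gas phase plus 3.0 kcal/mol serves as the estimate of the one in the conductor-like model of acetonitrile; that estimate has a margin of 0.7 kcal/mol (so far does the span reach from its median); such a margin leaves the continuum model's own error aside.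

On the present step 3.5 kcal/mol plus 3.0 kcal/mol comes out at 6.5 kcal/mol; the barrier computed in the conductor-like model of acetonitrile is 6.8 kcal/mol, and that leaves 0.3 kcal/mol, inside the margin; had nothing been added, 3.3 kcal/mol would lie between the two.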